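`C[C:8](=[O:1])[CH:2]=[C:4]=[O:10].C[Si](C)(C)[C:7]#[CH:5]>>C[Si](C)(C)[c:7]1[o:1][c:8](C)[cH:2][c:4](=[O:10])[cH:5]1`

`Cl[C:8]([CH:2]=[C:4]=[O:10])=[O:1].C[Si](C)(C)[C:7]#[CH:5]>>C[Si](C)(C)[c:7]1[o:1][c:8](Cl)[cH:2][c:4](=[O:10])[cH:5]1`

The two reactions drawn here belong to one class: read from left to right, each is a [4+2] cycloaddition of an alpha-oxoketene with an alkyne to a 4H-pyran-4-one.

The methyl member and the chloro member share one alkyne and one reacting skeleton. The alkyne carries a trimethylsilyl group on C7 and a hydrogen on C5, and C7-C5 is its triple bond. In the other molecule, C2 is double-bonded to C4 and C4 is double-bonded to O10, a ketene unit; C2 also carries a hydrogen and is joined by a single bond to C8, the carbon of a carbonyl group whose oxygen is O1. In both members two bonds form, O1-C7 and C4-C5, and no bond breaks. In the same step C7-C5 becomes a double bond, O1-C8 drops to a single bond, C2-C4 drops to a single bond and C8-C2 rises to a double bond. The one group that is changed stands on C8: a methyl group in the methyl member, a chlorine atom in the chloro member. C8 itself gains no new bond; it is next to O1, which gains one. Each product has a six-membered ring with one oxygen atom in it. Around that ring run O1, C8, C2, C4, C5 and C7; O10 stays on C4 as a carbonyl oxygen, and the trimethylsilyl group and the group on C8 stand on either side of O1.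

Either member's barrier starts from the separated molecules; each structure is the one optimised in the gas phase, with the solvent model added by a single-point calculation; all barriers here are electronic energies from one level, B3LYP-D3(BJ)/def2-SVP; a gap is called only where it is larger than 1.0 kcal/mol. The barriers in the gas phase are 11.1 kcal/mol for the methyl member and 11.7 kcal/mol for the chloro member; the gap, 0.6 kcal/mol, is too close to call. In a conductor-like polarizable continuum model of acetonitrile, the methyl member has a barrier of 14.8 kcal/mol and the chloro member one of 13.7 kcal/mol; between the two lies a gap of 1.1 kcal/mol, the chloro member being the lower. Between the gas phase and the conductor-like model of acetonitrile the two barriers move by +3.7 kcal/mol (the methyl member) and +2.0 kcal/mol (the chloro member); the gap between the two, counted as the chloro member's barrier less the methyl member's, changes from +0.6 kcal/mol to -1.1 kcal/mol, by 1.7 kcal/mol. Over 299 counted pairs, made of 216 reactions of this class, a single barrier moves by a median of 2.6 kcal/mol, the gap of a pair by a median of 0.4 kcal/mol, signs left aside; eight of ten gaps stay within 0.7 kcal/mol; 196 of the pairs have a gap that is called in the gas phase: in the conductor-like model of acetonitrile the order is kept in 170 of these, turned round in 2 and too close to call in 24; this pair is among those counted. For a further pair of this class, the gap in the conductor-like model of acetonitrile is usually found within 0.7 kcal/mol of the gap in the gas phase; a barrier by itself moves by 2.6 kcal/mol in the median, at least twice as far as a gap (0.4 kcal/mol); the 0.7 kcal/mol comes from the spread of the gaps' moves and says nothing of the error of the continuum model. Here the gap moves by 1.7 kcal/mol, which is beyond the allowance of 0.7 kcal/mol; the order of the two is too close to call in the gas phase and called in the conductor-like model of acetonitrile, with the chloro member the lower.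

How often such an estimate holds was counted on some computed cases of the class; for further cases it may hold less often.

On the same geometries the more reliable ωB97M-V/def2-TZVP gives gas-phase barriers of 20.5 kcal/mol for the methyl member and 20.4 kcal/mol for the chloro member.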